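`C[C:7](=[CH2:1])/[C:6](c1ccccc1)=[CH:5]\[CH3:4]`

Student: How high is the climb when H4 moves from C4 to C1 in this molecule, and where on the way does the transition state stand?

Tutor: Begin with the drawing: `C[C:7](=[CH2:1])/[C:6](c1ccccc1)=[CH:5]\[CH3:4]>>C/[C:7]([CH3:1])=[C:6](\c1ccccc1)[CH:5]=[CH2:4]`. In the reactant, C4 is a methyl carbon that carries H4, and it is joined to C5, which holds one hydrogen. C1 is a methylene end joined to C7. The two substituents sit next to these atoms: the phenyl group on C6 and a methyl group on C7. The chain from C4 to C1 runs through C5, C6 and C7, with double bonds at C5-C6 and C7-C1. Reading across the arrow, H4-C1 forms and H4-C4 breaks. C4-C5 rises to a double bond and C6-C7 rises to a double bond, while C5-C6 drops to a single bond and C7-C1 drops to a single bond.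

As drawn, from left to right, this step is a [1,5]-sigmatropic hydrogen shift.

The forecaster reasoned that a thermally allowed transfer with a single cyclic transition state would run in one smooth stage. It reasoned that H4 would sit roughly midway between C4 and C1 at the saddle point. The forecaster expected the two bonds to change together with neither in the lead. The forecaster judged that the transition state would be central. The forecaster reasoned that the barrier would come from the stretch H4 would have to make across the cyclic array, with mild stabilisation from the phenyl group.

Now to the calculation. From here on, energies are given in electronic energy at B3LYP-D3(BJ)/def2-SVP in the gas phase and a barrier is counted from the minimum at the reactant end of the path, unless something else is named. For the bonds, by bond order is meant the Wiberg bond order in the IAO basis.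

Keep your eye on H4 and its two carbons, C4 and C1. 4% into the stretch of the path in which the bonds change, the electronic energy at B3LYP-D3(BJ)/def2-SVP in the gas phase stands at 15.1 kcal/mol above the minimum at the reactant end of the path; H4-C1 is 2.02 Å long (bond order 0.05), H4-C4 is 1.11 Å long (0.90).

Where does the transition state lie? The transition state comes at 48% of the stretch of the path in which the bonds change. Turn to H4, C4 and C1 at that point: 48% into the stretch of the path in which the bonds change, the electronic energy at B3LYP-D3(BJ)/def2-SVP in the gas phase stands at 35.3 kcal/mol above the minimum at the reactant end of the path; H4-C1 is 1.42 Å long (bond order 0.47), H4-C4 is 1.44 Å long (0.46). At the transition state, H4-C4 and H4-C1 are about equally far along. Regarding the place of this saddle point, the blind forecast that the transition state would be central holds: at the transition state the two forming and breaking bonds stand, on average, at 51% of their change in bond order; under 40% counts as early and over 60% as late, so it is central; the per cent of the stretch measures something else, the place on the way.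

Do H4-C4 and H4-C1 change together or one after the other? The blind forecast that the two bonds would change together along the path is left without a verdict here. The forecast that the path would run in one stage holds: along the path the bonds change in one stage.

How high is the saddle point? The climb comes out as a barrier of 39.5 kcal/mol at ωB97M-V/def2-TZVP//B3LYP-D3(BJ)/def2-SVP in the gas phase, in electronic energy, above the minimum at the reactant end of the path. The path itself carries a barrier of 35.3 kcal/mol at B3LYP-D3(BJ)/def2-SVP in the gas phase, in electronic energy, above the minimum at the reactant end of the path. The blind forecast of 34.0 kcal/mol for the barrier in electronic energy above the minimum at the reactant end of the path at B3LYP-D3(BJ)/def2-SVP in the gas phase turned out 1.3 kcal/mol too low, which counts as a hit.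

From the point at 48% of the stretch of the path in which the bonds change, the energy has 32.8 kcal/mol yet to fall to the minimum at the product end of the path. The calculation arrives at a reaction energy of 2.5 kcal/mol at B3LYP-D3(BJ)/def2-SVP in the gas phase, in electronic energy, between the minima at the two ends of the path.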